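Which bonds change in `FC(F)[c:1]1[c:4]([O:5][CH2:2][CH:9]=[CH2:8])[cH:3]c[cH:7][cH:6]1>>FC(F)[C@:1]1([CH2:8][CH:9]=[CH2:2])[C:4](=[O:5])[CH:3]=C[CH:7]=[CH:6]1`, and how high is the barrier for that change?

Start with the bonds that have to be made and broken: C1-C8 forms and O5-C2 breaks. To see what that means, read the reactant around those atoms. C1 is the ring carbon that bears the difluoromethyl group, and C4, its neighbour in the ring, bears the oxygen O5. On O5 sits an allyl chain: C2 is the methylene carbon bound to oxygen, C9 is the middle carbon, and C8 is the methylene end of the chain's double bond. The chain therefore lets go of oxygen at C2 and takes hold of the ring at C8, and its two ends swap roles.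

Now walk along the chain. C9-C8 drops to a single bond, and C2-C9 rises to a double bond. In the product, C2 is the methylene end of a new double bond, and C8 is the methylene carbon attached to the ring.

Then walk around the ring. C4-O5 rises to a double bond, so C4 becomes a ketone carbon. C1-C4, C6-C1 and C4-C3 each drop to a single bond, and C7-C6 rises to a double bond. C1 is now a quaternary carbon that bears the difluoromethyl group and the allyl chain, and the benzene ring of the reactant has become a cyclohexadienone.

The calculation places all of these changes in the same step, through a single saddle point. At that saddle point the atoms C1, C4, O5, C2, C9 and C8 form a ring of six in the shape of a boat, and C6-C1, C4-C3 and C7-C6 lie outside it. Next comes the height of the barrier.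

No structure was relaxed in a solvent: each number there rests on single points at the gas-phase geometries and is set against the gas phase; energies are electronic, at B3LYP-D3(BJ)/def2-SVP, the barrier counted from the minimum at the reactant end of the path; 0.5 kcal/mol or less counts as about the same. The calculation finds a barrier of 35.4 kcal/mol in the gas phase. The conductor-like model lowers the barrier by 2.6 kcal/mol in acetonitrile and lowers it by 1.4 kcal/mol in toluene. SMD lowers the barrier by 2.1 kcal/mol in acetonitrile and lowers it by 0.7 kcal/mol in toluene. Between the conductor-like model and SMD the barrier differs most for toluene: by 0.7 kcal/mol, SMD's being the higher. By charge is meant the IAO charge. The labelled atoms as drawn are C1, C3, C4, C6 and C7 of the carbon ring, O5 on C4, and C2, C9 and C8 of the allyl chain, and the bonds that change at them are C1-C8, O5-C2, C4-O5, C2-C9, C1-C4, C9-C8, C6-C1, C4-C3 and C7-C6. The labelled atoms bear 0.24 e more charge, whatever its sign, at the transition state than at the reactant end of the path. Of every 100 steps computed alike whose labelled atoms bear over 0.10 e more charge, signs aside, at the transition state, acetonitrile in the conductor-like model lowers the barrier in 64, leaves it about the same in 20 and raises it in 16: this step is one of the 64 with the lower barrier; in SMD acetonitrile lowers this step's barrier.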